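How high is the barrier for this sugar ring to leave its chair? Here is the molecule, drawn with its labels: `CCCCc1n[n:9][n:6]([C@@H:13]2[O:8][C@@H:10]([C@H:5]([OH:4])[C@@H:7]([C@H:1]2[OH:12])[OH:3])[CH2:11]O)c1`. Both geometries and energies were taken from OrbMol v2, a neural network potential. The ring runs C13-C1-C7-C5-C10-O8, and a bond from O8 back to C13 closes it. C13 carries a triazole through N6, and that triazole bears a butyl chain on its far side. C1, C7 and C5 each carry a hydroxyl group, through O12, O3 and O4, and C10 carries a hydroxymethyl group through C11. The hydrogen H4 sits on O4, and N9 is the triazole nitrogen bonded to N6. What happens here is a tetrahydropyran ring leaving its chair. The drawing leaves several questions open. Which way does each group on the ring point at the start? What shape does the ring reach at the end? Does H4 on O4 find N9 along the way? Do start and end differ in energy? N6 on C13 is equatorial, O12 on C1 is equatorial, O3 on C7 is equatorial, O4 on C5 is axial and C11 on C10 is equatorial in the starting chair. A chair stands at the start and a boat-like form at the end. The potential mimics ωB97M-V in def2-TZVPD. The total pucker of the ring goes from 0.58 Å in the chair to 0.53 Å at the top and to 0.68 Å in the boat-like form. The distance H4···N9 is 3.7 Å in the chair, 2.1 Å at the top and 1.9 Å in the boat-like form. The scale is gas-phase electronic energy, from the starting minimum. The path from the chair passes over a saddle point 3.9 kcal/mol above the start. A single starting conformer underlies the barrier. The end minus the start comes to 0.3 kcal/mol, and the two count as level. A chair with an axial group need not be the lower of the ring's two chairs. The other chair lies beyond this step and was not calculated.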